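`C[C:1](C)=[S+:6][O-:9].C[C:5]#[C:3]c1ccc(Br)cc1`

The ring of atoms in which the bonds change has five members at the transition state: C1, S6, O9, C5 and C3. The reaction as drawn is `C[C:1](C)=[S+:6][O-:9].C[C:5]#[C:3]c1ccc(Br)cc1>>C[C:1]1(C)[S:6][O:9][C:5](C)=[C:3]1c1ccc(Br)cc1`.

Start with the sulfur compound on the left. C1 carries two methyl groups and a double bond to S6, S6 bears a formal positive charge, and O9, joined to S6, bears a formal negative charge. That gives a chain of three atoms with carbon at one end and oxygen at the other. The alkyne on the right brings two carbons joined by a triple bond: C5 carries a methyl group and C3 carries the bromophenyl ring, with the bromine opposite the alkyne on that ring.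

Now read the product. C1 is bonded to C3 and O9 is bonded to C5, so both ends of the chain have found a carbon of the alkyne and a ring closes. That ring has five members: one sulfur, one oxygen and three carbons. The sequence around it runs C1, S6, O9, C5, C3 and back to C1. The drawing settles the orientation: the carbon with the two methyl groups joins the carbon with the aryl ring, and the oxygen joins the carbon with the methyl group. C1 now has four single bonds, to its two methyl groups, to S6 and to C3. S6 stands between C1 and O9 and bears no formal charge, and neither does O9. The ring keeps one double bond, between C5 and C3, and both of those carbons keep their substituents. The bromine and the aryl ring take no part in the bond changes. Two new bonds and one ring come out of a single reaction arrow, and what a chemist wants to know next is how high the barrier to that ring is.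

No structure was relaxed in a solvent: each number there rests on single points at the gas-phase geometries and is set against the gas phase; energies are electronic, at B3LYP-D3(BJ)/def2-SVP, the barrier counted from the complex of the two partners; 0.5 kcal/mol or less counts as about the same. For this ring closure the calculation finds a barrier of 23.9 kcal/mol in the gas phase. In acetonitrile the conductor-like model raises the barrier by 1.6 kcal/mol and SMD raises it by 1.3 kcal/mol. In toluene the conductor-like model raises the barrier by 0.8 kcal/mol and SMD raises it by 0.6 kcal/mol. Acetonitrile leaves the barrier 0.8 kcal/mol above where toluene leaves it, both in the conductor-like model. Charges are IAO charges. The labelled atoms are the five ring atoms as drawn, C1, S6, O9, C5 and C3, and at them C1-C3 forms, O9-C5 forms, C1-S6 drops to a single bond and C3-C5 drops to a double bond. At the transition state the labelled atoms bear 0.31 e less charge, signs aside, than at the reactant end of the path. In every 100 steps computed alike whose labelled atoms bear over 0.10 e less charge, signs aside, at the transition state, acetonitrile in the conductor-like model lowers the barrier in 31, raises it in 34 and leaves it about the same in 35: this step belongs to the 34 with the higher barrier; in SMD acetonitrile raises this step's barrier. Oxidised sulfur needs a larger basis than def2-SVP. With the geometries unchanged, a better level, ωB97M-V/def2-TZVP, gives this step a gas-phase barrier of 31.1 kcal/mol.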